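`CN(C)C(=O)[CH:3]=[N+:8]=[N-:7].FC(F)[C:4]#[CH:5]>>CN(C)C(=O)[C@H:3]1[N:8]=[N:7][C:4](C(F)F)=[CH:5]1`

`[CH2:3]=[N+:8]=[N-:7].FC(F)[C:4]#[CH:5]>>FC(F)[C:4]1=[CH:5][CH2:3][N:8]=[N:7]1`

As drawn, from left to right, either reaction is a 1,3-dipolar cycloaddition of a diazo compound to an alkyne.

Both the dimethylcarbamoyl member and the hydrogen member use one terminal alkyne: C5 carries a hydrogen and C4 carries a difluoromethyl group. Both also share the diazo chain C3, N8, N7, with a formal plus charge on N8 and a formal minus charge on N7. Two new bonds form, C3-C5 and N7-C4. They join the carbon end of the diazo chain to the alkyne carbon with the hydrogen, and the end nitrogen to the alkyne carbon with the difluoromethyl group. No bond breaks outright as drawn. C3-N8 drops to a single bond, and the C4-C5 triple bond becomes a double bond. The one change lies on C3. In the dimethylcarbamoyl member, C3 carries one hydrogen and a dimethylcarbamoyl group, an amide carbonyl with two methyl groups on its nitrogen. In the hydrogen member, a second hydrogen stands in that place, and the diazo partner is diazomethane. The varied group sits directly on an atom that takes on a new bond. Each product is a neutral five-membered ring of C3, N8, N7, C4 and C5, with double bonds at N8-N7 and C4-C5 and a saturated carbon at C3. The dimethylcarbamoyl member's product has a stereocentre at C3; the hydrogen member's has a methylene there.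

For either member a barrier is the height above the separated molecules; the level B3LYP-D3(BJ)/def2-SVP and the gas phase hold for every barrier here; each structure is optimised at B3LYP-D3(BJ)/def2-SVP, and the harmonic frequencies are computed on it at the same level; a gap is called only where it is larger than 1.0 kcal/mol; for the free energies every molecule counts as an ideal gas at 1 atm and 298.15 K; at the saddle point the two molecules move as one: of two molecules' translation and rotation only one molecule's is left, and the free energy counts that loss where the electronic energy does not.

The barriers in electronic energy are 11.9 kcal/mol for the dimethylcarbamoyl member and 9.6 kcal/mol for the hydrogen member: the hydrogen member has the lower one, by 2.3 kcal/mol.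

In free energy the calculation gives 25.4 kcal/mol for the dimethylcarbamoyl member and 22.0 kcal/mol for the hydrogen member, a gap of 3.4 kcal/mol with the hydrogen member as the lower.

With the change of the kind of energy the dimethylcarbamoyl member's barrier moves by +13.5 kcal/mol and the hydrogen member's by +12.4 kcal/mol; the gap between the two, counted as the hydrogen member's barrier less the dimethylcarbamoyl member's, changes from -2.3 kcal/mol to -3.4 kcal/mol, by 1.1 kcal/mol.

Taking the counted pairs of the class together, 327 pairs of 313 reactions, the sizes of the moves have these medians: 12.8 kcal/mol for a barrier, 0.6 kcal/mol for a gap; for eight of ten gaps the move is 1.1 kcal/mol or less; counted over the 226 pairs whose gap is called in electronic energy: the same order in free energy in 196, the other order in none, too close to call in 30; this pair is among those counted.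

When a further pair of the class is taken up, the gap in electronic energy stands for the gap in free energy, give or take 1.1 kcal/mol in eight cases of ten; a barrier by itself moves by 12.8 kcal/mol in the median, at least twice as far as a gap (0.6 kcal/mol); what is counted is how the change of the kind of energy carries through a pair, not the error of the harmonic treatment.

For this pair the gap's move is 1.1 kcal/mol: within the 1.1 kcal/mol of eight in ten; the pair's order holds: the hydrogen member has the lower barrier in electronic energy and in free energy.

How often such an estimate holds was counted on some computed cases of the class; for further cases it may hold less often.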